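`C[N:7]([SiH3:9])[CH:2]=[O:6]>>C/[N:7]=[CH:2]/[O:6][SiH3:9]`

`C[N:7]([SiH3:9])[C:2](c1cccc(C(F)(F)F)c1)=[O:6]>>C/[N:7]=[C:2](\c1cccc(C(F)(F)F)c1)[O:6][SiH3:9]`

One class holds both reactions shown: taken from left to right as drawn, either one is a 1,3-shift of a silyl group from nitrogen to oxygen.

The single change between the two structures is the group on C2: a hydrogen atom in the hydrogen member, a 3-(trifluoromethyl)phenyl ring, joined through one ring carbon, in the 3-(trifluoromethyl)phenyl member. On the left-hand side of each reaction stands a molecule with its silyl group on nitrogen: N7 carries a methyl group, Si9 and C2, and C2 carries O6 as a carbonyl oxygen. On the right-hand side stands an isomer with its silyl group on oxygen: O6 links C2 to Si9, and N7 is an imine nitrogen. The bonds change alike in both members. Si9-O6 forms, a bond that the left-hand side does not have, and Si9-N7 breaks. N7-C2 rises to a double bond, and C2-O6 drops to a single bond. C2 therefore stands in two of the bonds that change, and the varied group sits directly on this atom, on the left-hand side and on the right-hand side alike. In the 3-(trifluoromethyl)phenyl member, the ring carbon bonded to C2 is next to an atom whose bonds change. The trifluoromethyl group stands further off, on the ring position meta to that carbon.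

Two reaction energies within 1.0 kcal/mol of each other are too close to call; otherwise the more negative one is named as the lower; the structures of reactants and products were optimised once, at B3LYP-D3(BJ)/def2-SVP, and their harmonic frequencies come from that level too; one definition serves both members: right-hand side less left-hand side, taken between the reactant and the product, each at its lowest located minimum; the four reaction energies are computed at B3LYP-D3(BJ)/def2-SVP for the gas phase; each free energy is that of ideal gases at 1 atm and 298.15 K. The hydrogen member has a reaction energy of 5.0 kcal/mol in electronic energy, the 3-(trifluoromethyl)phenyl member one of 4.7 kcal/mol: a difference of 0.3 kcal/mol, too close to call. For the reaction energy in free energy the calculation returns 5.2 kcal/mol for the hydrogen member and 4.0 kcal/mol for the 3-(trifluoromethyl)phenyl member, so that the 3-(trifluoromethyl)phenyl member lies 1.2 kcal/mol lower. Subtracting the hydrogen member's reaction energy from the 3-(trifluoromethyl)phenyl member's gives the energy of a formal exchange: the 3-(trifluoromethyl)phenyl member's reaction forwards, the hydrogen member's backwards. From electronic energy to free energy, +0.2 kcal/mol is the shift of the hydrogen member's reaction energy and -0.7 kcal/mol that of the 3-(trifluoromethyl)phenyl member's; the difference between the two changes by 0.9 kcal/mol, from -0.3 kcal/mol to -1.2 kcal/mol. For 216 counted pairs from 160 reactions of the class, 0.5 kcal/mol is the median size of a difference's change, 0.9 kcal/mol that of a reaction energy's shift; in eight pairs out of ten the change is 1.0 kcal/mol or less; of 95 pairs with a lower member in electronic energy, that member is still the lower in free energy in 66, the other one in none, and the call is too close in 29; the pairs counted for the class include this pair. In the case of one more pair from this class, the difference in electronic energy serves as the estimate in free energy, to within 1.0 kcal/mol eight times out of ten; the lower member stays the lower in 66 of 95 pairs that can be ranked; single reaction energies are shifted more, but less than twice as much: 0.9 kcal/mol against 0.5 kcal/mol in the median; the accuracy of the harmonic treatment is not what these counts test. This pair's own difference changes by 0.9 kcal/mol between the two settings, within the rule's 1.0 kcal/mol; and a ranking is possible in free energy (the 3-(trifluoromethyl)phenyl member lower) but not in electronic energy.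

How often such an estimate holds was counted on some computed cases of the class; for further cases it may hold less often.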